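Notes to self, one calibration case. The forecaster could see the structures, the bonds that change, the level, the medium and what was asked. It could see no number from the calculation. The step as drawn:

`C1CC(O[c:5]2[cH:1][c:8](ccc2OC(F)F)[C@H](C)Cn2ccnc2O)CC1.[CH3:7]>>[C:5]1([C@@H:1]([CH3:7])[C:8](=CC=C1OC(F)F)[C@H](C)Cn1ccnc1O)OC1CCCC1`

The step is an addition of a small carbon radical to a ring carbon of a six-membered aromatic ring.

Reading the drawing: C1 carries a hydrogen and lies between C8 and C5. C8 bears the branched side chain and C5 bears the cyclopentyloxy group. C7 is the carbon of the methyl radical. The one new bond is C1-C7, and in the drawn product C1 is a tetrahedral ring carbon bonded to both C7 and its hydrogen.

The forecaster reasoned that the new bond would offset a partial loss of aromatic stabilisation. It expected an early transition state, with the forming C1-C7 bond long there. The forecaster reasoned that the unpaired electron would spread over C8, C5 and the ring carbon para to C1. It expected modest help from the alkyl branch on C8 and somewhat more from the oxygen lone pair on C5. The forecaster judged the methyl radical nearly neutral in polarity and expected these effects to lower the barrier only slightly against plain benzene. It expected some penalty from the two substituents flanking C1. The forecaster thought that attack from above the ring plane would limit that penalty and that the flexible groups could rotate away. The forecaster reasoned that merging two species into one would add a free-energy cost on top of the electronic barrier, through lost translational and rotational entropy.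

Now the numbers. The scale is gas-phase free energy (1 atm, 298 K, low modes treated after Grimme), from the separated molecules. Both geometries and energies stem from a neural network potential, OrbMol v2.

The step comes with a barrier that comes to 20.4 kcal/mol. The blind forecast of 18.0 kcal/mol for the barrier lay 2.4 kcal/mol too low. The energy balance of the step is a -2.9 kcal/mol reaction energy between the isolated, relaxed molecules of the two sides. The barrier rests on a single initial conformer.

Now the ring bonds at C1. The computation gives C5-C1 of length 1.39 Å in the path's first minimum and C8-C1 measuring 1.39 Å at the path's start. Beside them stand C5-C1 measuring 1.42 Å in the transition structure and C8-C1 measuring 1.42 Å at the saddle. The drawn product bonds appear as C5-C1 measuring 1.50 Å at the product end, C8-C1 measuring 1.51 Å at the path's product end and C1-C7 measuring 1.55 Å at the product end.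

The forming bond shows up with C1-C7 of length 2.17 Å in the transition state. The guess of 2.29 Å for C1-C7 was 0.12 Å too long. The potential imitates ωB97M-V in def2-TZVPD. One shift fitted to DFT on related steps raised the energy of the separated reactants by four tenths of a kcal/mol.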